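The step `c1ccc([N-:1][N+:2]#[CH:9])cc1.Br[C:7]#[CH:5]>>Br[c:7]1[n:1](-c2ccccc2)[n:2][cH:9][cH:5]1` has two bonds to make, C9-C5 and N1-C7, and no bond is marked as breaking. On the left, N1 carries the phenyl group and a formal negative charge, N2 carries a formal positive charge, and C9 is the terminal carbon of that chain. In the second molecule, bromine sits on C7 and hydrogen on C5. C9-N2 and C5-C7 are drawn as triple bonds on the left and stand as ring bonds on the right, in a five-membered ring with bromine on C7 and the phenyl group on N1. As drawn, from left to right, this step is a 1,3-dipolar cycloaddition of a nitrile imine to an alkyne.

The saddle point and the minima on both sides were optimised at B3LYP-D3(BJ)/def2-SVP in gas phase. At the saddle point, the reacting atoms form a ring of five atoms. What barrier does each of the other levels give on these structures? How far does each figure lie from the one at the geometry's own level? Here the level is B3LYP-D3(BJ)/def2-SVP in the gas phase, energies are told in electronic energy and a barrier is measured from the separated molecules, save where something else is named.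

The calculation begins from a barrier of 4.9 kcal/mol at B3LYP-D3(BJ)/def2-SVP in the gas phase, in electronic energy, above the separated molecules. Two further levels share the basis set of the optimisation. Single points give a barrier of 11.4 kcal/mol at B3LYP/def2-SVP//B3LYP-D3(BJ)/def2-SVP in the gas phase, in electronic energy, above the separated molecules. Beside it stands a barrier of 8.1 kcal/mol at ωB97X-D/def2-SVP//B3LYP-D3(BJ)/def2-SVP in the gas phase, in electronic energy, above the separated molecules. Three levels use the other basis set of the series. The first of them gives a barrier of 10.0 kcal/mol at M06-2X/def2-TZVP//B3LYP-D3(BJ)/def2-SVP in the gas phase, in electronic energy, above the separated molecules. The second gives a barrier of 6.3 kcal/mol at PBE0-D3(BJ)/def2-TZVP//B3LYP-D3(BJ)/def2-SVP in the gas phase, in electronic energy, above the separated molecules. The third gives a barrier of 8.5 kcal/mol at ωB97M-V/def2-TZVP//B3LYP-D3(BJ)/def2-SVP in the gas phase, in electronic energy, above the separated molecules.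

What does the whole step release, from the two molecules on the left to the bromopyrazole-type ring `Brc1ccnn1-c1ccccc1` on the right? The series opens with a -110.4 kcal/mol reaction energy at B3LYP-D3(BJ)/def2-SVP in the gas phase, in electronic energy, between the separate, relaxed molecules of the two sides. Within the shared basis set, the calculation then gives a -103.2 kcal/mol reaction energy at B3LYP/def2-SVP//B3LYP-D3(BJ)/def2-SVP in the gas phase, in electronic energy, between the separate, relaxed molecules of the two sides. Next comes a -118.5 kcal/mol reaction energy at ωB97X-D/def2-SVP//B3LYP-D3(BJ)/def2-SVP in the gas phase, in electronic energy, between the separate, relaxed molecules of the two sides. With the other basis set, the single points give a -108.4 kcal/mol reaction energy at M06-2X/def2-TZVP//B3LYP-D3(BJ)/def2-SVP in the gas phase, in electronic energy, between the separate, relaxed molecules of the two sides. They continue with a -114.9 kcal/mol reaction energy at PBE0-D3(BJ)/def2-TZVP//B3LYP-D3(BJ)/def2-SVP in the gas phase, in electronic energy, between the separate, relaxed molecules of the two sides. The last entry is a -113.0 kcal/mol reaction energy at ωB97M-V/def2-TZVP//B3LYP-D3(BJ)/def2-SVP in the gas phase, in electronic energy, between the separate, relaxed molecules of the two sides.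

The second question concerns the barrier alone, and the levels come in the same order. Within the shared basis set, in electronic energy in the gas phase, the change from B3LYP-D3(BJ)/def2-SVP to B3LYP/def2-SVP//B3LYP-D3(BJ)/def2-SVP raises the barrier, counted from the separated molecules, by 6.5 kcal/mol. For the remaining level on that basis set, in electronic energy in the gas phase, the change from B3LYP-D3(BJ)/def2-SVP to ωB97X-D/def2-SVP//B3LYP-D3(BJ)/def2-SVP raises the barrier, counted from the separated molecules, by 3.2 kcal/mol. Turning to the other basis set, in electronic energy in the gas phase, the change from B3LYP-D3(BJ)/def2-SVP to M06-2X/def2-TZVP//B3LYP-D3(BJ)/def2-SVP raises the barrier, counted from the separated molecules, by 5.1 kcal/mol. For the next level there, in electronic energy in the gas phase, the change from B3LYP-D3(BJ)/def2-SVP to PBE0-D3(BJ)/def2-TZVP//B3LYP-D3(BJ)/def2-SVP raises the barrier, counted from the separated molecules, by 1.4 kcal/mol. For the last of the series, in electronic energy in the gas phase, the change from B3LYP-D3(BJ)/def2-SVP to ωB97M-V/def2-TZVP//B3LYP-D3(BJ)/def2-SVP raises the barrier, counted from the separated molecules, by 3.6 kcal/mol.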